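The reactant `[H]/N=C(\C)C[C@@H](N)O` splits into two molecules, `C=CN` and `[H]/N=C(\C)O`, as written in `[H]/N=[C:9](\C)[CH2:8][C@@H:4](N)[OH:1]>>N[CH:4]=[CH2:8].[H]/N=[C:9](\C)[OH:1]`. How high is the barrier of this step, and how long are C9-O1, C8-C9 and C4-O1 at the transition state? On the convention of the answer: what follows is electronic energy at B3LYP-D3/TZVP in the gas phase wherever nothing else is named, with each barrier counted from the reactant as the data set optimised it on its own. The energies are the RGD1 data set's own, at B3LYP-D3/TZVP; the set assigned the saddle point to this reaction with a trained classifier and reports no path followed from it at a DFT level; bond orders and charges are ours, at B3LYP-D3(BJ)/def2-SVP on the data set's geometries.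

The solution begins with the drawn structures. In the reactant, C4 bears the hydroxyl oxygen O1 and an amino group, C8 is the methylene carbon next to it, and C9 is the imine carbon with its methyl group. In the products, O1 sits on C9, while C4 and C8 are the two ends of a carbon-carbon double bond. Three bonds are therefore made or unmade as drawn: C9-O1 forms, C8-C9 breaks and C4-O1 breaks. The bond C4-C8 rises to a double bond. The four atoms O1, C4, C8 and C9 are joined in a chain in the reactant, so the new bond closes a ring of four atoms at the transition state.

What does such a ring cost? The forecaster reasoned that a shift of a hydroxyl group through four centres would by itself be expensive. It reasoned that the amino nitrogen on C4 would lend its lone pair to C4 as the oxygen departs, and that this should soften the cost. The forecaster thought that the imine carbon would accept the oxygen lone pair while the imine nitrogen would take up the displaced charge. The forecaster judged that both products should be stable closed-shell molecules, so that the step would cost little overall. From this it expected a barrier clearly below that of an unassisted shift.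

For this step the calculation gives a 60.3 kcal/mol barrier in electronic energy at B3LYP-D3/TZVP in the gas phase (above the reactant as the data set optimised it on its own). On the height of the barrier, the blind forecast of 36.0 kcal/mol for the barrier in electronic energy at B3LYP-D3/TZVP in the gas phase (above the reactant as the data set optimised it on its own) came out 24.3 kcal/mol too low. Between the two sides the calculation gives a reaction energy of 8.3 kcal/mol in electronic energy at B3LYP-D3/TZVP in the gas phase (between the molecules of the two sides, each as the data set optimised it on its own). The back reaction, in which the two products combine, has a reverse barrier of 52.0 kcal/mol in electronic energy at B3LYP-D3/TZVP in the gas phase (above the separate products, each as the data set optimised it on its own).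

The next question is the geometry of the ring. The forecaster expected C8-C9 to be markedly stretched yet still interacting. It reasoned that O1 would already have engaged C9, so that C9-O1 should be the shorter of the two distances. The calculated saddle point shows lengths of 1.63 Å for C9-O1 and 1.64 Å for C8-C9 and 2.20 Å for C4-O1 at the transition state. On the forming bond, the forecast of 1.95 Å for C9-O1 came out 0.32 Å too long. On the breaking carbon-carbon bond, the forecast of 2.05 Å for C8-C9 came out 0.41 Å too long.

How far has each bond come at the saddle point? For the quantities used here, charges are IAO charges and bond orders are Wiberg bond orders in the IAO basis, at B3LYP-D3(BJ)/def2-SVP on the data set's geometries. The ring shows a C9-O1 bond order of 0.64 at the transition state, a C8-C9 bond order of 0.80 and a C4-O1 bond order of 0.21. Expressed as shares, C9-O1 has made 59% of its change in bond order, and C8-C9 has made 20% of its change in bond order. For the carbon-oxygen bond that breaks, C4-O1 has made 77% of its change in bond order. Of the two breaking bonds, at the transition state, C4-O1 is further along than C8-C9. The bond between the two future alkene carbons has a C4-C8 bond order of 1.11 at the transition state. How is the charge spread over the ring? The calculation gives a charge of -0.64 e on O1 and a charge of 0.32 e on C9. The two remaining ring atoms carry a charge of -0.31 e on C8 and a charge of 0.14 e on C4.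

Answer: a barrier of 60.3 kcal/mol in electronic energy at B3LYP-D3/TZVP in the gas phase (above the reactant as the data set optimised it on its own); C9-O1 at 1.63 Å and C8-C9 at 1.64 Å and C4-O1 at 2.20 Å at the transition state.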